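Trust the drawing and nothing else yet. The reaction as drawn is `C1CC[CH:1]=[N+:6]([O-:5])C1.C/[CH:7]=[CH:3]\C=O>>C[C@H:7]1[C@@H:1]2CCCC[N:6]2[O:5][C@H:3]1C=O`. Start on the left. C1 is a ring carbon with one hydrogen on it; a methylene group of the ring stands next to it, and a double bond joins it to N6. N6 has the positive formal charge, and besides C1 it is bonded to a second ring methylene and to O5. O5 is bonded to N6 alone and has the negative formal charge. The ring of this partner counts six atoms, five of carbon and one of nitrogen. Now the other partner. C7 carries a methyl group and one hydrogen, C3 carries a formyl group and one hydrogen, and a double bond joins C7 to C3.

The step drawn here, read from left to right, is a 1,3-dipolar cycloaddition of a nitrone to an alkene.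

Compare the two sides of the arrow. Two bonds form, C1-C7 and O5-C3. C1-N6 drops to a single bond, and C7-C3 drops to a single bond. In the product, C1, C7, C3, O5 and N6 make up a new ring, and C1 and N6 belong to both rings. The methyl group is still on C7 and the formyl group is still on C3. The transition state taken here is exo, with the formyl group s-cis to the C7-C3 double bond.

Terms first. The bond orders are of Wiberg's kind, in the IAO basis. Unless something else is named, barriers are counted from the complex of the two partners and given in electronic energy, in the gas phase, at B3LYP-D3(BJ)/def2-SVP.

How far apart are C1 and C7, and O5 and C3, on this path? At 2% of the stretch of the path in which the bonds change, the electronic energy at B3LYP-D3(BJ)/def2-SVP in the gas phase is 4.4 kcal/mol above the complex of the two partners, with C1-C7 at 2.71 Å (bond order 0.07), O5-C3 at 2.61 Å (0.05).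

Where does the transition state for the new bonds C1-C7 and O5-C3 lie? The transition state lies at 48% of the stretch of the path in which the bonds change.

And how high is the barrier on the way to C1-C7 and O5-C3? The calculation gives a barrier that comes to 13.3 kcal/mol in electronic energy above the complex of the two partners at B3LYP-D3(BJ)/def2-SVP in the gas phase. For the same C1-C7 and O5-C3 geometry it also gives a barrier that comes to 16.8 kcal/mol in electronic energy above the complex of the two partners at ωB97M-V/def2-TZVP//B3LYP-D3(BJ)/def2-SVP in the gas phase.

Do C1-C7 and O5-C3 change together, or one after the other? Along the path C1-C7 changes before O5-C3.

How far have C1-C7 and O5-C3 come by the next point? At 49% of the stretch of the path in which the bonds change, the electronic energy at B3LYP-D3(BJ)/def2-SVP in the gas phase is 13.3 kcal/mol above the complex of the two partners, with C1-C7 at 1.99 Å (bond order 0.52), O5-C3 at 2.24 Å (0.30).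

The point at 49% of that stretch is not the path's end: its energy stands 28.7 kcal/mol above the minimum at the product end of the path. The step carries a -15.4 kcal/mol reaction energy in electronic energy between the minima at the two ends of the path at B3LYP-D3(BJ)/def2-SVP in the gas phase.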